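Start with the step as drawn, and look at what sits on the reacting atoms: `N#CC[N:8]=[N+:1]=[N-:7].COC(=O)c1ccc([C:3]#[CH:4])cc1>>COC(=O)c1ccc(-[c:3]2[n:8](CC#N)[n:1][n:7][cH:4]2)cc1`. N8 of the azide carries the cyanomethyl group. C3 of the alkyne carries the benzene ring with its ester group, and C4 carries a hydrogen. As drawn, from left to right, this step is a 1,3-dipolar cycloaddition of an azide to an alkyne. What must change? N8-C3 forms and N7-C4 forms. The product holds a five-membered ring with three nitrogen atoms.

How high would you expect the climb to be? The forecaster reasoned that both partners were somewhat electron-poor. The forecaster argued that no catalyst or charge was available to pull the barrier down. It thought that joining N8 to the aryl-bearing C3 would push the barrier up. And the reaction energy? The forecaster expected it to come from the new ring and from two pi bonds turning into two sigma bonds, and it thought the cyanomethyl and ester groups would do little to alter it.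

Now let the calculation speak. Here the level is ωB97M-V/def2-TZVP//B3LYP-D3(BJ)/def2-SVP in the gas phase, energies are told in electronic energy and a barrier is measured from the separated molecules, save where something else is named. For this saddle point you get a 17.3 kcal/mol barrier in electronic energy above the separated molecules at ωB97M-V/def2-TZVP//B3LYP-D3(BJ)/def2-SVP in the gas phase. On the height of the climb, the blind forecast of 26.0 kcal/mol for the barrier in electronic energy above the separated molecules at ωB97M-V/def2-TZVP//B3LYP-D3(BJ)/def2-SVP in the gas phase proved 8.7 kcal/mol too high.

What if you keep the structures and change the level? Level after level on the same structures (the saddle point and the minima on both sides, from B3LYP-D3(BJ)/def2-SVP), the barrier in electronic energy above the separated molecules in the gas phase reads 11.4 kcal/mol at B3LYP-D3(BJ)/def2-SVP, 18.0 kcal/mol at B3LYP/6-31G(d), 20.2 kcal/mol at M06-2X/def2-TZVP, 19.2 kcal/mol at ωB97X-D/def2-TZVP and 17.3 kcal/mol at ωB97M-V/def2-TZVP. How far does each one move from the level of the geometry? Take the first comparison: set against B3LYP-D3(BJ)/def2-SVP, B3LYP/6-31G(d)//B3LYP-D3(BJ)/def2-SVP raises the barrier, counted from the separated molecules, by 6.6 kcal/mol; both barriers are in electronic energy in the gas phase. Here is the second: set against B3LYP-D3(BJ)/def2-SVP, M06-2X/def2-TZVP//B3LYP-D3(BJ)/def2-SVP raises the barrier, counted from the separated molecules, by 8.8 kcal/mol; both barriers are in electronic energy in the gas phase. The third reads alike in form: set against B3LYP-D3(BJ)/def2-SVP, ωB97X-D/def2-TZVP//B3LYP-D3(BJ)/def2-SVP raises the barrier, counted from the separated molecules, by 7.8 kcal/mol; both barriers are in electronic energy in the gas phase.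

And what does a surrounding continuum do to the barrier? You have four settings, two for each solvent. Begin here: at B3LYP-D3(BJ)/def2-SVP, in electronic energy, a conductor-like polarizable continuum model of acetonitrile in place of the gas phase raises the barrier, counted from the separated molecules, by 2.7 kcal/mol. With the second model of that solvent, the picture is this: at B3LYP-D3(BJ)/def2-SVP, in electronic energy, the SMD (solvation model based on density) continuum model of acetonitrile in place of the gas phase raises the barrier, counted from the separated molecules, by 1.7 kcal/mol. Turn to the other solvent: at B3LYP-D3(BJ)/def2-SVP, in electronic energy, a conductor-like polarizable continuum model of toluene in place of the gas phase raises the barrier, counted from the separated molecules, by 1.5 kcal/mol. Its second model completes the set: at B3LYP-D3(BJ)/def2-SVP, in electronic energy, the SMD (solvation model based on density) continuum model of toluene in place of the gas phase moves the barrier, counted from the separated molecules, by 0.5 kcal/mol: the two values count as about the same.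

Where does the step lead? The path carries a reaction energy that comes to -65.9 kcal/mol in electronic energy between the minima at the two ends of the path at B3LYP-D3(BJ)/def2-SVP in the gas phase. The step also shows a reaction energy that comes to -67.2 kcal/mol in electronic energy between the minima at the two ends of the path at ωB97M-V/def2-TZVP//B3LYP-D3(BJ)/def2-SVP in the gas phase. The two sides give a reaction energy that comes to -73.2 kcal/mol in electronic energy between the separate, relaxed molecules of the two sides at ωB97M-V/def2-TZVP//B3LYP-D3(BJ)/def2-SVP in the gas phase. The blind forecast of -60.0 kcal/mol for the reaction energy in electronic energy between the separate, relaxed molecules of the two sides at ωB97M-V/def2-TZVP//B3LYP-D3(BJ)/def2-SVP in the gas phase proved 13.2 kcal/mol too high.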